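Student: What does this step do to its atoms, and how much does its barrier depend on the calculation behind it?

Tutor: Start with the groups on and next to the reacting atoms, as drawn in `C[C@H]1C[C@H]2[O:9][CH2:8][C@@H:1]12>>C[C@H]1C[C@@H]([O+:9]=[CH-:8])[CH2:1]1`. Steps of two public data sets, computed anew, with the same pattern of forming, breaking and order-changing bonds between the same elements make up its class. The reactant is a bicyclic ether made of two four-membered rings that share one carbon-carbon bond. One ring holds carbon alone; the other holds O9 and C8 beside the two shared carbons. C1 is one of those shared carbons. It bears one hydrogen and is bonded to C8, to the other shared carbon and to the ring carbon that carries the methyl group, so the methyl group sits one carbon away from C1. C8 is a methylene carbon between C1 and O9, and H8 is one of its two hydrogens. O9 is the ring oxygen, bonded to C8 and to the second shared carbon, which bears a hydrogen of its own and is linked through a ring methylene carbon to the methyl-bearing carbon.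

Two bonds break in this step and one forms. C8-C1 breaks, and the oxygen ring opens. C8-H8 breaks and C1-H8 forms. O9-C8 rises to a double bond. At the saddle point C1, C8 and H8 form a ring of three atoms, and O9-C8 lies outside it.

The product keeps the all-carbon ring with its methyl group. C1 is now a ring methylene carbon, and the former shared carbon carries an open chain through O9 to C8. O9 bears a formal positive charge; C8 bears a formal negative charge and one hydrogen.

The geometries come from B3LYP-D3(BJ)/def2-SVP; the barriers, electronic energies in the gas phase, count from the minimum at the reactant end of the path. -0.6 kcal/mol: by so much this step's barrier moves from M06-2X/def2-TZVP, 87.1 kcal/mol, to ωB97M-V/def2-TZVP, 86.5 kcal/mol. The 223 steps of its class computed alike show -0.8 kcal/mol in the median for that change, eight of ten between -2.2 kcal/mol and -0.2 kcal/mol: this step lies inside that span. The barrier at M06-2X/def2-TZVP with the class's median added came within 1.4 kcal/mol of the barrier at ωB97M-V/def2-TZVP in eight of ten or more of these steps: allow for as much on a next step of the class. On this step itself 87.1 kcal/mol with the median added gives 86.3 kcal/mol, 0.2 kcal/mol from the 86.5 kcal/mol at ωB97M-V/def2-TZVP: within that allowance; with nothing added the two barriers lie 0.6 kcal/mol apart; this step is itself among the 223 steps counted.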